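What has to be made and what has to be broken in `CC(=O)c1ccc(/[N:7]=[CH:4]/[CH:8]=[N+:2]=[N-:9])cc1>>CC(=O)c1ccc(-[n:7]2[cH:4][cH:8][n:2][n:9]2)cc1`? You make one bond, N7-N9, and you break none. The step drawn here, read from left to right, is a ring closure of an alpha-diazoimine to a 1,2,3-triazole. Now, what is the reactant built from? Follow the open chain of five atoms: N7, C4, C8, N2, N9. N7 is the imine nitrogen, doubly bonded to C4, and it carries a phenyl ring with an acetyl group para to it. C4 and C8 each bear one hydrogen, and a single bond joins them. C8 carries the diazo group: N2 is its middle nitrogen, with the formal plus charge, and N9 is its end nitrogen, with the formal minus charge. Which atoms have to meet? The two ends of the chain, N7 and N9. Once N7-N9 closes, you have a five-membered ring holding all five chain atoms, and the formal charges are gone. Draw that ring with localised bonds: N7-C4 and C8-N2 each drop to a single bond and C4-C8 rises to a double bond. N7 now bears the phenyl ring and two ring bonds, and N9 stands between N7 and N2. Electronic energies in the gas phase, barriers from the minimum at the reactant end of the path; both levels on geometries from B3LYP-D3(BJ)/def2-SVP. +2.3 kcal/mol: by so much this step's barrier moves from B3LYP-D3(BJ)/def2-SVP, 7.5 kcal/mol, to ωB97M-V/def2-TZVP, 9.8 kcal/mol. Of its class 35 steps are computed alike: for them that move has a median of +2.3 kcal/mol, and eight of ten lie between +2.1 kcal/mol and +2.3 kcal/mol: this step lies at the upper edge of that span. The barrier at ωB97M-V/def2-TZVP of a next step computed alike is estimated by its barrier at B3LYP-D3(BJ)/def2-SVP with the class's median added, give or take 0.2 kcal/mol: the sum lay that near in eight of ten or more of the steps counted. If nothing is added, this step's barrier at B3LYP-D3(BJ)/def2-SVP is 2.3 kcal/mol off the one at ωB97M-V/def2-TZVP; adding the median gives 9.8 kcal/mol and leaves 0.0 kcal/mol: within the allowance. This step does not belong to the 35 steps counted.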